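A: Start with the drawing. The reaction is `C[C:5]1=[C:2](c2ccco2)[CH2:8][CH:11]=[CH:1][CH2:10]1>>C[c:5]1[c:2](-c2ccco2)[cH:8][cH:11][cH:1][cH:10]1.[H][H]`. The reactant is a six-membered ring with two double bonds, and the product ring is aromatic. Two bonds break, H8-C8 and C10-H10, and one forms, H8-H10.

B: Which groups sit near those atoms?

A: C2 carries the 2-furyl group and stands beside C8. C5 carries a methyl group and stands beside C10. The other member is `C[C:5]1=[C:2](C(C)(C)C)[CH2:8][CH:11]=[CH:1][CH2:10]1`, with a tert-butyl group on C2 and the rest unchanged. The varied group sits next to a carbon that loses hydrogen and on neither C8 nor C10.

B: What would one expect from the structures alone?

A: The forecaster reasoned that the influence of the group would reach C8 only second-hand through C2. It reasoned that both effects would be small because C8 and C10 carried neither group. It expected the saturated tert-butyl group to do nothing electronically to the forming ring system. The forecaster thought the tert-butyl group would relieve a little tension in the reactant on the way to the transition state. It expected the 2-furyl group to stabilize the reactant more than the transition state through conjugation with the C2-C5 double bond. That should raise the barrier of the 2-furyl member a little. The forecaster concluded that the tert-butyl member would have the slightly lower barrier with a small gap.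

B: The level is ωB97M-V/def2-TZVP//B3LYP-D3(BJ)/def2-SVP in the gas phase and the energies are given in electronic energy, unless something else is named; a barrier is counted from the reactant at its lowest located minimum. On the ranking of the pair, the blind forecast that the tert-butyl member would have the lower barrier holds: the barrier in electronic energy above the reactant at its lowest located minimum at ωB97M-V/def2-TZVP//B3LYP-D3(BJ)/def2-SVP in the gas phase for the 2-furyl member, 49.5 kcal/mol, is higher than that for the tert-butyl member, 46.7 kcal/mol. The blind forecast of 1.2 kcal/mol for the gap by which the tert-butyl member would lie below the other, both barriers taken in electronic energy above the reactant at its lowest located minimum at ωB97M-V/def2-TZVP//B3LYP-D3(BJ)/def2-SVP in the gas phase, came out 1.6 kcal/mol too small, which counts as a hit.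

A: In the calculation, the barrier in electronic energy above the reactant at its lowest located minimum at ωB97M-V/def2-TZVP//B3LYP-D3(BJ)/def2-SVP in the gas phase of the tert-butyl member lies 2.8 kcal/mol below that of the 2-furyl member.

B: The varied group stands beside C8. The bond to ask about next is H8-C8, then C10-H10. How long are they in each member?

A: Bond orders are Wiberg bond orders in the IAO basis and charges are IAO charges, at B3LYP-D3(BJ)/def2-SVP. H8-C8 at the transition state of the 2-furyl member, 1.50 Å, and C10-H10, 1.51 Å, are about the same. H8-C8 at the transition state of the tert-butyl member, 1.50 Å, and C10-H10, 1.50 Å, are about the same.

B: And how far has each of the two come?

A: At the transition state of the 2-furyl member, C10-H10 and H8-C8 are about equally far along. At the transition state of the tert-butyl member, C10-H10 and H8-C8 are about equally far along. Along the path, the transition state is central in both members.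

B: What about H8-H10 and the charges on the reacting atoms?

A: The two members are about the same in the H8-H10 distance, the H8-C8 distance, the C10-H10 distance, the charge on H8, the charge on C8, the charge on C10 and the charge on H10, all at the transition state.

B: Where does the step end?

A: The reaction energy in electronic energy between the separate, relaxed molecules of the two sides at ωB97M-V/def2-TZVP//B3LYP-D3(BJ)/def2-SVP in the gas phase for the 2-furyl member, 1.5 kcal/mol, is higher than that for the tert-butyl member, -0.2 kcal/mol.

B: And with the energies taken at the geometry's own level?

A: The barrier in electronic energy above the reactant at its lowest located minimum at B3LYP-D3(BJ)/def2-SVP in the gas phase for the 2-furyl member, 45.9 kcal/mol, is higher than that for the tert-butyl member, 43.3 kcal/mol.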